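`C=[C:6](C)[NH:1]/[C:2](N)=[N:5]/C`

Two bonds carry the change of connectivity in this case: N5-C6 forms and C6-N1 breaks. In the reactant `C=[C:6](C)[NH:1]/[C:2](N)=[N:5]/C` the carbon C6 of the isopropenyl group is attached to N1, which also bears a hydrogen and is singly bonded to the central carbon C2. That carbon holds an amino group as well and is doubly bonded to N5, the nitrogen with the methyl group. In the product `[H]/[N:1]=[C:2](\N)[N:5](C)[C:6](=C)C` the isopropenyl group stands on N5, while N1 keeps its hydrogen. The drawn structures show the accompanying changes around C2. C2-N1 rises to a double bond, and N5-C2 drops to a single bond. The whole step reads `C=[C:6](C)[NH:1]/[C:2](N)=[N:5]/C>>[H]/[N:1]=[C:2](\N)[N:5](C)[C:6](=C)C`. The isopropenyl carbon thus passes from one nitrogen of the guanidine unit to another across C2, and at the saddle point the reacting atoms N1, C2, N5 and C6 form a ring of four atoms.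

The saddle point and the minima on both sides of it were optimised at B3LYP-D3(BJ)/def2-SVP; every other level enters as a single point on those structures. What remains open can be put as questions. How high is the barrier for such a migration at the level of the geometries? What do the other two levels give for the same stationary points? What is the energy difference between the two end minima at each of them?

A convention comes before any energy: unless something else is named, an energy here is an electronic energy at B3LYP-D3(BJ)/def2-SVP in the gas phase, and a barrier is counted from the minimum at the reactant end of the path. As for the barriers, with the saddle point and the minima on both sides kept as optimised at B3LYP-D3(BJ)/def2-SVP, the barrier in electronic energy above the minimum at the reactant end of the path in the gas phase comes to 58.0 kcal/mol at B3LYP-D3(BJ)/def2-SVP, 58.4 kcal/mol at B3LYP/def2-SVP and 59.1 kcal/mol at M06-2X/def2-TZVP.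

The reaction energies are a separate matter. At the level of the geometries the step has a 2.2 kcal/mol reaction energy in electronic energy between the minima at the two ends of the path at B3LYP-D3(BJ)/def2-SVP in the gas phase. The first single-point level yields a 3.5 kcal/mol reaction energy in electronic energy between the minima at the two ends of the path at B3LYP/def2-SVP//B3LYP-D3(BJ)/def2-SVP in the gas phase. The remaining one yields a 1.5 kcal/mol reaction energy in electronic energy between the minima at the two ends of the path at M06-2X/def2-TZVP//B3LYP-D3(BJ)/def2-SVP in the gas phase.

One shift against the level of the geometries has been evaluated: going from B3LYP-D3(BJ)/def2-SVP to B3LYP/def2-SVP//B3LYP-D3(BJ)/def2-SVP, in electronic energy in the gas phase, moves the barrier, counted from the minimum at the reactant end of the path, by 0.4 kcal/mol, which counts as about the same.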